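In the aldehyde `NC[CH:1]=[O:9]` the carbonyl carbon C1 bears one hydrogen, the oxygen O9 and a methylene group that carries a primary amino group. In the amine `C[C:4](C)([CH3:7])[NH2:5]` the carbon C4 bears three methyl groups, one of them C7, and the nitrogen N5, which bears two hydrogens, one of them H5. The step joins these two molecules as `NC[CH:1]=[O:9].C[C:4](C)([NH2:5])[CH3:7]>>C[C:4](C)=[NH:5].NC[CH:1]([OH:9])[CH3:7]`.

As drawn, C7-C1 and H5-O9 form, C4-C7 and N5-H5 break, C4-N5 rises to a double bond and C1-O9 drops to a single bond. The products are `C[C:4](C)=[NH:5]`, in which C4 keeps its two remaining methyl groups and N5 keeps one hydrogen, and `[CH3:7][CH:1]([OH:9])CN`, in which C1 bears C7 as a methyl group and O9 bears the former H5. The amino group near C1 and the two other methyl groups on C4 stand on no list of changing bonds. The reacting atoms run C7, C4, N5, H5, O9, C1 and back to C7, a ring of six atoms at the transition state. Read this way, a methyl group passes from carbon to carbon while a hydrogen passes from nitrogen to oxygen.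

From the structures alone one would expect everything to happen in one concerted pass with no intermediate. The forecaster reasoned that the carbon-carbon shift would be the difficult part. It argued that a methyl group could not bridge two carbons in the manner of a hydrogen. It judged C4-C7 to be a strong, unactivated single bond at a quaternary center. The height of the barrier was expected to come from these two features. The forecaster reasoned that the new carbon-nitrogen double bond would drive the step at C4. It pictured the carbonyl at C1 as a modest acceptor. The forecaster concluded that the step would be close to thermoneutral, so the transition state should sit near the middle of the path. The arrival of H5 at O9 was expected to come before the loss of C4-C7. The forecaster reasoned that moving H5 from N5 to O9 would be cheap and would make C1 readier to accept the methyl. The cleavage of C4-C7 and the formation of C7-C1 were expected to be the late, costly motions.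

With these expectations set out, the calculation can be followed from the reactant end. Two conventions are needed before any value can be read. Unless something else is named, an energy here is an electronic energy at B3LYP-D3(BJ)/def2-SVP in the gas phase, and a barrier is counted from the complex of the two partners. By bond order is meant the Wiberg bond order in the IAO basis, by charge the IAO charge. The quantities to watch are the two contacts across the ring that must become bonds and the two bonds that must go. 2% into the stretch of the path in which the bonds change, the electronic energy at B3LYP-D3(BJ)/def2-SVP in the gas phase stands at 26.0 kcal/mol above the complex of the two partners; C7-C1 is 2.72 Å long (bond order 0.03), H5-O9 is 1.82 Å long (0.05), C4-C7 is 1.77 Å long (0.90), N5-H5 is 1.02 Å long (0.87).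

How does the path run between its two ends? The blind forecast that the path would run in one stage holds: the path has a single stage. Where does the highest point lie? The transition state comes at 53% of the stretch of the path in which the bonds change. And how high is it? The saddle point carries a 63.8 kcal/mol barrier in electronic energy above the complex of the two partners at B3LYP-D3(BJ)/def2-SVP in the gas phase. Beside it stands a 71.6 kcal/mol barrier in electronic energy above the complex of the two partners at ωB97M-V/def2-TZVP//B3LYP-D3(BJ)/def2-SVP in the gas phase. For the first of these two figures, the blind forecast of 62.0 kcal/mol for the barrier in electronic energy above the complex of the two partners at B3LYP-D3(BJ)/def2-SVP in the gas phase lies 1.8 kcal/mol under the calculated value and counts as a hit.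

A further question concerns the state of the four bonds at the saddle point. C4-C7 is further along than C7-C1 at the transition state, and at the transition state, H5-O9 is less advanced than C7-C1. At the transition state, N5-H5 and H5-O9 are about equally far along. The blind forecast that the transition state would be central does not hold: judged by how far the bond changes have come, the transition state is early.

In what sequence do the bonds change over the whole stretch? Turning to that sequence, the forecast that H5-O9 would change before C4-C7 along the path does not hold: along the path H5-O9 lags behind C4-C7. Along the path C7-C1 lags behind C4-C7, and along the path C4-C7 changes before N5-H5. Along the path N5-H5 and H5-O9 change together. Each bond also has its own midpoint on the stretch. C4-C7 is half changed at 40% of the stretch of the path in which the bonds change, and C7-C1 is half changed at 59% of that stretch. H5-O9 is half changed at 69% of that stretch, and N5-H5 is half changed at 69% of that stretch.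

The remaining view is of the same four bonds at the far edge of the stretch in which they change. 100% into the stretch of the path in which the bonds change, the electronic energy at B3LYP-D3(BJ)/def2-SVP in the gas phase stands at 18.7 kcal/mol above the complex of the two partners; C7-C1 is 1.68 Å long (bond order 0.96), H5-O9 is 0.99 Å long (0.70), C4-C7 is 2.73 Å long (0.01), N5-H5 is 1.60 Å long (0.18). The point at 100% of that stretch is not the path's end: its energy stands 22.8 kcal/mol above the minimum at the product end of the path. The whole step has a reaction energy in electronic energy between the minima at the two ends of the path at B3LYP-D3(BJ)/def2-SVP in the gas phase that comes to -4.1 kcal/mol.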